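`CC[C:8](/[CH:2]=[N:5]/c1ccccc1Cl)=[N+:1]=[N-:9]`

N5-N9 is the one bond to be made in `CC[C:8](/[CH:2]=[N:5]/c1ccccc1Cl)=[N+:1]=[N-:9]>>CC[c:8]1[cH:2][n:5](-c2ccccc2Cl)[n:9][n:1]1`, and no bond is drawn as broken.

As drawn, from left to right, this step is a ring closure of an alpha-diazoimine to a 1,2,3-triazole.

What is the reactant? It is an open chain. C8 carries an ethyl group and the diazo unit: C8 is double-bonded to N1, N1 is double-bonded to the terminal N9, N1 has a formal plus charge and N9 a formal minus charge. C8 is also joined to C2, a carbon bearing one hydrogen, and C2 is double-bonded to the imine nitrogen N5.

What does N5 carry? It carries a phenyl ring with a chlorine on the ring carbon next to the one bonded to N5.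

Where do the two ends of the new bond stand? N9 and N5 are the terminal atoms of the sequence N9, N1, C8, C2, N5, so N5-N9 closes a ring of five atoms.

What is new in the product `CC[c:8]1[cH:2][n:5](-c2ccccc2Cl)[n:9][n:1]1`? It has a neutral triazole ring with no formal charges, and N5 now bears N9, C2 and the aryl group.

On geometries from B3LYP-D3(BJ)/def2-SVP throughout: electronic energies in the gas phase, with barriers from the minimum at the reactant end of the path.

Between M06-2X/def2-TZVP and ωB97M-V/def2-TZVP this step's barrier moves by -2.0 kcal/mol: from 10.9 kcal/mol to 8.9 kcal/mol.

Its class, 39 steps computed alike, has a median of -2.2 kcal/mol for that change, with eight of ten from -2.7 kcal/mol to -2.2 kcal/mol: this step lies over the upper end of that span.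

On a next step computed alike the M06-2X/def2-TZVP barrier and the class's median together estimate the barrier that ωB97M-V/def2-TZVP would give, allowance 0.5 kcal/mol: in eight of ten cases or more a counted step stayed within the allowance.

If nothing is added, this step's barrier at M06-2X/def2-TZVP is 2.0 kcal/mol off the one at ωB97M-V/def2-TZVP; the median puts the sum at 8.7 kcal/mol, a distance of 0.2 kcal/mol: within the allowance; that allowance is the span's longer side from the median: a step can lie beyond the end nearer the median and within the allowance.

This step does not belong to the 39 steps counted.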